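`FC(F)(F)/[CH:4]=[CH:1]/[CH:5]=[CH2:7].c1coc(C[CH:3]=[O:9])c1`

Notes to self. Bonds to make: C4-C3 and C7-O9, in the reaction as drawn here, `FC(F)(F)/[CH:4]=[CH:1]/[CH:5]=[CH2:7].c1coc(C[CH:3]=[O:9])c1>>FC(F)(F)[C@H:4]1[CH:1]=[CH:5][CH2:7][O:9][C@H:3]1Cc1ccco1`. C3-O9 drops to a single bond. C1-C5 rises to a double bond. C4-C1 drops to a single bond. C5-C7 drops to a single bond.

Both partners in front of me: the diene `FC(F)(F)/[CH:4]=[CH:1]/[CH:5]=[CH2:7]` and the aldehyde `c1coc(C[CH:3]=[O:9])c1`. In the diene C4 carries the trifluoromethyl group and C7 is the methylene end. In the aldehyde C3 is the carbonyl carbon: it carries O9 and a methylene group that links it to the furan ring.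

That pairing, C4 to C3 and C7 to O9, is the ortho one. The fork is the other pairing, named meta, drawn here: `FC(F)(F)/[CH:4]=[CH:1]/[CH:5]=[CH2:7].c1coc(C[CH:3]=[O:9])c1>>FC(F)(F)[C@H:4]1[CH:1]=[CH:5][CH2:7][C@@H:3](Cc2ccco2)[O:9]1`. There the bonds to make are C7-C3 and C4-O9. Each pairing goes by two names, endo and exo, which gives four paths from the same two molecules. The products: `FC(F)(F)[C@H:4]1[CH:1]=[CH:5][CH2:7][O:9][C@H:3]1Cc1ccco1` from the endo ortho path, `FC(F)(F)[C@H:4]1[CH:1]=[CH:5][CH2:7][C@@H:3](Cc2ccco2)[O:9]1` from the endo meta path, `FC(F)(F)[C@H:4]1[CH:1]=[CH:5][CH2:7][C@H:3](Cc2ccco2)[O:9]1` from the exo meta path, `FC(F)(F)[C@H:4]1[CH:1]=[CH:5][CH2:7][O:9][C@@H:3]1Cc1ccco1` from the exo ortho path. Each drawn product holds a six-membered ring with O9 in it and a double bond between C1 and C5. The two drawings of a pairing differ in the configuration at C3.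

What is open? How far have the new bonds come at each transition state? How high is each barrier from the common zero? Do the endo and exo paths of a pairing separate? Which pairing has the lower barrier, and by how much?

In all four transition states the reacting atoms form a ring of six atoms. For the bond changes: by bond order is meant the Wiberg bond order in the IAO basis, by charge the IAO charge, at B3LYP-D3(BJ)/def2-SVP. For the energies: the setting, unless another is named: electronic energy, ωB97M-V/def2-TZVP//B3LYP-D3(BJ)/def2-SVP, the gas phase, with a barrier measured from the separated molecules.

Start with the endo ortho path, with C4-C3 and C7-O9 as the new bonds. The two forming bonds have made 43% of their change in bond order on average at the transition state of the endo ortho path. This path has a 23.0 kcal/mol barrier in electronic energy above the separated molecules at ωB97M-V/def2-TZVP//B3LYP-D3(BJ)/def2-SVP in the gas phase on the endo ortho path.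

Next the endo meta path, with C7-C3 and C4-O9 as the new bonds. Here the two forming bonds have made 42% of their change in bond order on average at the transition state of the endo meta path. The calculation gives this path a 24.5 kcal/mol barrier in electronic energy above the separated molecules at ωB97M-V/def2-TZVP//B3LYP-D3(BJ)/def2-SVP in the gas phase on the endo meta path.

Then the exo meta path, with the same new bonds. Here the two forming bonds have made 42% of their change in bond order on average at the transition state of the exo meta path. It comes to a 25.5 kcal/mol barrier in electronic energy above the separated molecules at ωB97M-V/def2-TZVP//B3LYP-D3(BJ)/def2-SVP in the gas phase on the exo meta path.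

Now the exo ortho path, back to C4-C3 and C7-O9. The two forming bonds have made 41% of their change in bond order on average at the transition state of the exo ortho path. It shows a 24.0 kcal/mol barrier in electronic energy above the separated molecules at ωB97M-V/def2-TZVP//B3LYP-D3(BJ)/def2-SVP in the gas phase on the exo ortho path.

Where on the path do these saddle points sit? The transition state is central in all four paths.

Now the ortho pair side by side. The barrier in electronic energy above the separated molecules at ωB97M-V/def2-TZVP//B3LYP-D3(BJ)/def2-SVP in the gas phase of the endo ortho path and that of the exo ortho path lie 1.0 kcal/mol apart, which counts as about the same. For these two as rivals, the endo ortho path and the exo ortho path lie too close to name a winner. And the meta pair? The barrier in electronic energy above the separated molecules at ωB97M-V/def2-TZVP//B3LYP-D3(BJ)/def2-SVP in the gas phase on the endo meta path, 24.5 kcal/mol, and that on the exo meta path, 25.5 kcal/mol, are about the same. Across the pairings, going from the endo ortho path to the endo meta path raises the barrier in electronic energy above the separated molecules at ωB97M-V/def2-TZVP//B3LYP-D3(BJ)/def2-SVP in the gas phase by 1.5 kcal/mol, from 23.0 kcal/mol to 24.5 kcal/mol. Against the exo meta path, going from the endo ortho path to the exo meta path raises the barrier in electronic energy above the separated molecules at ωB97M-V/def2-TZVP//B3LYP-D3(BJ)/def2-SVP in the gas phase by 2.5 kcal/mol, from 23.0 kcal/mol to 25.5 kcal/mol.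

What sets the transition states apart? How even are the two new bonds on each path? In rising order of the synchronicity at the transition state: the endo meta path, 0.85, and the exo meta path, 0.87, and the endo ortho path, 0.90, about the same; the exo ortho path, 0.98. For the exo ortho path in particular, C4-C3 and C7-O9 are about equally far along at the transition state of the exo ortho path.

The charges next, on O9: in rising order of the charge on O9 at the transition state: the endo meta path, -0.44 e, and the endo ortho path, -0.44 e, and the exo meta path, -0.44 e, about the same; the exo ortho path, -0.41 e. Then the two ends of the diene. The endo ortho path carries a charge of -0.22 e on C4 at the transition state of the endo ortho path and a charge of -0.11 e on C7. The endo meta path carries a charge of -0.28 e on C7 at the transition state of the endo meta path and a charge of -0.05 e on C4. The exo meta path carries a charge of -0.29 e on C7 at the transition state of the exo meta path and a charge of -0.04 e on C4. The exo ortho path carries a charge of -0.24 e on C4 at the transition state of the exo ortho path and a charge of -0.10 e on C7.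

A second set of barriers for the ortho pair. The endo ortho path has a 16.5 kcal/mol barrier in electronic energy above the separated molecules at B3LYP-D3(BJ)/def2-SVP in the gas phase on the endo ortho path. The exo ortho path has a 17.3 kcal/mol barrier in electronic energy above the separated molecules at B3LYP-D3(BJ)/def2-SVP in the gas phase on the exo ortho path.

Now the products, as computed: in rising order of the reaction energy in electronic energy between the separate, relaxed molecules of the two sides at ωB97M-V/def2-TZVP//B3LYP-D3(BJ)/def2-SVP in the gas phase: the exo meta path, -30.2 kcal/mol, and the endo meta path, -30.0 kcal/mol, about the same; the exo ortho path, -28.0 kcal/mol, and the endo ortho path, -27.8 kcal/mol, about the same. Does the reaction energy go along with the barrier across the four paths?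

Among the four paths, in every pair that differs in both, the lower barrier in electronic energy above the separated molecules at ωB97M-V/def2-TZVP//B3LYP-D3(BJ)/def2-SVP in the gas phase goes with the higher reaction energy between the separate, relaxed molecules of the two sides.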